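I start with what sits around the reacting atoms, since that is all a synthetic chemist has before any numbers. The dipole is the nitrone `c1ccc([N+:8](=[CH2:3])[O-:5])cc1`. Its carbon, C3, is a bare methylene end with two hydrogens and no carbon substituent, double-bonded to N8. N8 is the middle atom of the dipole, and it carries the one real group on this molecule, a phenyl ring. O5 hangs on N8 as the other reacting end, which places the phenyl ring right next to both ends of the dipole.

The partner is the alkene `N#C/[CH:4]=[CH:1]\C#N`. Each of its two carbons, C4 and C1, carries one hydrogen and one cyano group, and the two cyano groups are drawn on the same side of the double bond. C4 and C1 bear the same groups, so it makes no difference to the connectivity which of them meets C3.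

The whole change, as drawn, is `c1ccc([N+:8](=[CH2:3])[O-:5])cc1.N#C/[CH:4]=[CH:1]\C#N>>N#C[C@H:4]1[CH2:3][N:8](c2ccccc2)[O:5][C@H:1]1C#N`. C3-C4 forms and O5-C1 forms. C3-N8 drops to a single bond, and so does C4-C1. The product has a ring of five atoms, with N8 and O5 still bonded to each other inside it.

Both paths make these same two new bonds from the same two molecules, so the fork lies in a name alone: endo or exo. The endo path ends at `N#C[C@@H]1ON(c2ccccc2)C[C@@H]1C#N`, and the exo path ends at `N#C[C@@H]1CN(c2ccccc2)O[C@@H]1C#N`. These are mirror images, and the hand drawn is arbitrary, since each path gives both enantiomers.

From the structures one would expect the phenyl ring on N8 to matter here. The forecaster reasoned that both cyano groups on the endo path would have to come close to that ring. It expected that the ring would have to twist or the cyano groups would have to splay. On the exo path the cyano groups should project into open space. The forecaster thought that the nitrone would then stay flat and conjugated. The forecaster expected that the exo path would have the lower barrier.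

Unless something else is named, barriers are counted from the separated molecules and given in electronic energy, in the gas phase, at ωB97M-V/def2-TZVP//B3LYP-D3(BJ)/def2-SVP. On the height of the two barriers, the blind forecast that the exo path would have the lower barrier does not hold: the barrier in electronic energy above the separated molecules at ωB97M-V/def2-TZVP//B3LYP-D3(BJ)/def2-SVP in the gas phase on the endo path, 3.4 kcal/mol, and that on the exo path, 4.2 kcal/mol, are about the same.

Put as a single gap, the barrier in electronic energy above the separated molecules at ωB97M-V/def2-TZVP//B3LYP-D3(BJ)/def2-SVP in the gas phase of the exo path and that of the endo path lie 0.8 kcal/mol apart, which counts as about the same. The endo path and the exo path lie too close to name a winner.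

Next come the two transition states themselves. By bond order is meant the Wiberg bond order in the IAO basis, by charge the IAO charge, at B3LYP-D3(BJ)/def2-SVP. Set side by side, the two paths are about the same in the mean share of their change in bond order that the two forming bonds have made, the charge on C3, the charge on O5, the charge on C4, the charge on C1 and the synchronicity, all at the transition state.

Now the far end of each path, the two products. The reaction energy in electronic energy between the separate, relaxed molecules of the two sides at ωB97M-V/def2-TZVP//B3LYP-D3(BJ)/def2-SVP in the gas phase on the endo path, -33.2 kcal/mol, and that on the exo path, -33.2 kcal/mol, are about the same.

One last comparison stays with the barriers and changes the level of theory. The barrier in electronic energy above the separated molecules at B3LYP-D3(BJ)/def2-SVP in the gas phase on the exo path, -0.8 kcal/mol, is higher than that on the endo path, -2.2 kcal/mol.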